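`C[C:1]1=[C:3](c2ccco2)[CH2:6][CH:4]=[CH:11][CH2:9]1`

Two ring methylene carbons react here, and each has a substituted neighbour: C6 is bonded to C3, which bears a furan ring through the furan carbon adjacent to oxygen, and C9 is bonded to C1, which bears a methyl group. The step as drawn is `C[C:1]1=[C:3](c2ccco2)[CH2:6][CH:4]=[CH:11][CH2:9]1>>C[c:1]1[c:3](-c2ccco2)[cH:6][cH:4][cH:11][cH:9]1.[H][H]`. As drawn, from left to right, this step is a loss of dihydrogen from a cyclohexa-1,4-diene to an arene. The reactant `C[C:1]1=[C:3](c2ccco2)[CH2:6][CH:4]=[CH:11][CH2:9]1` has a six-membered carbocyclic ring with two double bonds. C3-C1 is the double bond that carries both substituents, and C11-C4 is the other, with one hydrogen on each of its carbons. C6 and C9 are joined through C3 and C1 on one path and through C4 and C11 on the other. The product side holds two molecules: `C[c:1]1[cH:9][cH:11][cH:4][cH:6][c:3]1-c1ccco1`, a benzene ring with the methyl group and the furan ring on neighbouring carbons, and dihydrogen, `[H][H]`. Each methylene carbon supplies one hydrogen, H6 from C6 and H9 from C9. The C6-H6 and C9-H9 bonds break, and H6-H9 is the new bond. The ring bonds C6-C3, C6-C4, C1-C9 and C9-C11, single in the reactant, gain double-bond character in the benzene ring. C3-C1 and C11-C4 lose double-bond character. All energies are electronic energies in the gas phase; one set of geometries, optimised at B3LYP-D3(BJ)/def2-SVP, serves both levels; a reaction energy is the difference between the separate, relaxed molecules of the two sides. From B3LYP-D3(BJ)/def2-SVP to ωB97M-V/def2-TZVP this step's reaction energy goes from -1.0 kcal/mol to 1.5 kcal/mol: the reaction energy shifts by +2.5 kcal/mol; so the reaction energy changes sign with the level. Within the class, over 117 counted steps, the median shift is +2.7 kcal/mol and eight of ten fall between +2.3 kcal/mol and +3.5 kcal/mol; this step is among those counted and lies inside that span. With a further step of this class in hand, its reaction energy at B3LYP-D3(BJ)/def2-SVP plus 2.7 kcal/mol stands for the one at ωB97M-V/def2-TZVP, with a margin of 0.8 kcal/mol, that span's farthest reach from its median; the margin is on the shift between the two levels alone, not on how accurate either level is. This step by the rule: -1.0 kcal/mol plus 2.7 kcal/mol comes to 1.7 kcal/mol; the value computed at ωB97M-V/def2-TZVP is 1.5 kcal/mol, 0.2 kcal/mol away, inside the margin.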